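The bonds that have to be made and broken are read off the reaction as drawn: `Cl[C:6](=[CH2:4])[CH:8]=[O:5].C1CO[CH:7]=[CH:2]C1>>Cl[C:6]1=[CH:8][O:5][C@@H:2]2CCCO[C@@H:7]2[CH2:4]1`. Two new bonds close: C4-C7 forms and O5-C2 forms. No bond breaks outright. C7-C2 drops to a single bond, C4-C6 drops to a single bond and C8-O5 drops to a single bond, while C6-C8 rises to a double bond.

Where do these bonds start from? In `[CH2:4]=[C:6](Cl)[CH:8]=[O:5]` a chain of four atoms runs C4, C6, C8, O5. C4 is a methylene end, double-bonded to C6, and C6 bears the chlorine. A single bond joins C6 to C8, and C8 carries the double bond to the carbonyl oxygen O5. In `[CH:2]1=[CH:7]OCCC1` a double bond joins C7 and C2 inside a ring of six atoms. C7 carries the ring oxygen, and C2 carries a ring methylene group.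

Which end meets which? The labels pair C4 with C7 and O5 with C2. The methylene end of the chain therefore lands on the carbon that bears the ring oxygen, and the carbonyl oxygen lands on the other alkene carbon.

What does the product look like? In `Cl[C:6]1=[CH:8][O:5][C@@H:2]2CCCO[C@@H:7]2[CH2:4]1` the new ring counts six atoms as drawn: C4, C6, C8, O5, C2 and C7. It shares the bond between C2 and C7 with the old ring, which keeps its six atoms. The chlorine stays on C6, and the one carbon-carbon double bond left joins C6 and C8. O5 now links C8 and C2 by two single bonds. C2 and C7 each carry one hydrogen and one oxygen, and both are drawn with a defined configuration.

What shape does the saddle point have? At the transition state the reacting atoms form a ring of six atoms, and the arrangement is endo. All six changes named above belong to the same step.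

How high is that saddle point?

Each number in a solvent rests on single points at the gas-phase geometries, in electronic energy at B3LYP-D3(BJ)/def2-SVP, and is set against the gas phase; the barrier is counted from the complex of the two partners; up to 0.5 kcal/mol counts as about the same. The calculation gives this step a barrier of 27.1 kcal/mol in the gas phase. In the conductor-like model acetonitrile lowers the barrier by 0.8 kcal/mol and toluene lowers it by 0.4 kcal/mol: the second counts as about the same as in the gas phase. In SMD acetonitrile lowers the barrier by 1.2 kcal/mol and toluene lowers it by 0.5 kcal/mol: the second counts as about the same as in the gas phase. The conductor-like model and SMD lie within 0.5 kcal/mol of each other in the barrier, for each solvent.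

Charges are IAO charges. The labelled atoms are C4, C6, C8 and O5 of the chain and C7 and C2 of the ring partner: C4-C7 forms, O5-C2 forms, C6-C8 rises to a double bond, C4-C6 drops to a single bond, C8-O5 drops to a single bond and C7-C2 drops to a single bond. Signs aside, the labelled atoms bear 0.15 e less charge at the transition state than at the reactant end of the path. Of every 100 steps computed alike whose labelled atoms bear over 0.10 e less charge, signs aside, at the transition state, acetonitrile in the conductor-like model lowers the barrier in 31, leaves it about the same in 36 and raises it in 33: this step is one of the 31 with the lower barrier; in SMD acetonitrile lowers this step's barrier.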